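`CC(N(C)C)[C:9](C)(O)[CH2:7][NH2:1]`

C9 carries a hydroxyl group, a methyl group and a neighbouring carbon that bears the dimethylamino group and a second methyl group. Its fourth bond goes to C7, a methylene carbon. C7 bears the primary amino group through N1, and one of its two hydrogens is named H7. The hydroxyl group thus sits directly on one end of the bond between the two carbons and the amino group directly on the other end. The dimethylamino nitrogen stands two bonds from C9.

The reaction as drawn is `CC(N(C)C)[C:9](C)(O)[CH2:7][NH2:1]>>[NH2+:1]=[CH-:7].CC(N(C)C)[CH:9](C)O`. It splits the reactant into two fragments. One fragment holds C7, N1 and their three remaining hydrogens, and it is drawn with a positive charge on N1 and a negative charge on C7. The other fragment is an alcohol in which C9 keeps its hydroxyl group, its methyl group and its carbon neighbour, and carries the former H7 in place of C7. Two bonds break, C9-C7 and C7-H7, and one forms, C9-H7. C7-N1 rises to a double bond in the drawn fragment. At the transition state C9, C7 and H7 form a three-membered ring, and C7-N1 lies outside it.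

The forecaster judged the dimethylamino group and the methyl groups to be spectators. It thought the hydroxyl group should make C9 a reasonable acceptor for the migrating hydrogen. It reasoned that the amino group should stabilize the carbene-like carbon left behind at C7. The forecaster argued that a strong carbon-carbon single bond would break all the same and that a carbene-like fragment would be generated. It expected a strongly uphill process and a barrier in the range of large unimolecular fragmentations that lack a real pericyclic pathway. The forecaster reasoned that such a step should have a late transition state resembling the products. It expected the carbon-carbon bond to stretch first. It reasoned that the electron deficiency built up at C9 would then pull H7 across. The forecaster concluded that the path should run as a single concerted stage through one transition state.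

The path can now be followed from the reactant end to the product end. For the energies along it, unless something else is named, an energy here is an electronic energy at B3LYP-D3(BJ)/def2-SVP in the gas phase, and a barrier is counted from the minimum at the reactant end of the path. For the changing bonds, the bond orders are of Wiberg's kind, in the IAO basis and the charges are IAO charges. What to watch in the molecule is the distance from H7 to C9 and the two bonds that C7 must give up: at 25% of the stretch of the path in which the bonds change the electronic energy at B3LYP-D3(BJ)/def2-SVP in the gas phase is 60.5 kcal/mol above the minimum at the reactant end of the path, with C9-H7 at 2.05 Å (bond order 0.02), C7-H7 at 1.09 Å (0.94), C9-C7 at 2.29 Å (0.65).

Where does the transition state lie? The transition state lies at 40% of the stretch of the path in which the bonds change. The blind forecast that the transition state would be late does not hold: judged by how far the bond changes have come, the transition state is early.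

How high does this saddle point stand? In the calculation, the climb to it comes out as a barrier of 75.6 kcal/mol in electronic energy above the minimum at the reactant end of the path at B3LYP-D3(BJ)/def2-SVP in the gas phase. Beside that value stands a barrier of 83.6 kcal/mol in electronic energy above the minimum at the reactant end of the path at ωB97M-V/def2-TZVP//B3LYP-D3(BJ)/def2-SVP in the gas phase. The blind forecast of 75.0 kcal/mol for the barrier in electronic energy above the minimum at the reactant end of the path at B3LYP-D3(BJ)/def2-SVP in the gas phase lies 0.6 kcal/mol under the calculated value and counts as a hit.

Do the bonds change together or one after the other? C9-C7 reaches half of its change at 39% of the stretch of the path in which the bonds change. C9-H7 reaches half of its change at 45% of that stretch, and C7-H7 reaches half of its change at 45% of that stretch. C9-C7 is further along than C9-H7 at the transition state, and at the transition state, C9-C7 is further along than C7-H7. On the sequence of the bond changes, the blind forecast that C9-C7 would change before C9-H7 along the path has the numbers leaning in its favour: they put C9-C7 ahead, though not by enough on every measure for a firm call. For the form of the path as a whole, the forecast that the path would run in one stage holds: along the path the bonds change in one stage.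

On the other side of the saddle point the same three bonds remain the ones to look at: at 76% of the stretch of the path in which the bonds change the electronic energy at B3LYP-D3(BJ)/def2-SVP in the gas phase is 60.9 kcal/mol above the minimum at the reactant end of the path, with C9-H7 at 1.10 Å (bond order 0.81), C7-H7 at 1.70 Å (0.12), C9-C7 at 2.74 Å (0.08). At 76% of that stretch the path is not yet at its end: the energy there lies 10.6 kcal/mol above the minimum at the product end of the path. The calculation gives a reaction energy of 50.3 kcal/mol in electronic energy between the minima at the two ends of the path at B3LYP-D3(BJ)/def2-SVP in the gas phase.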